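`N#C[C:9]#[N+:7][O-:3].COC(=O)[C:1](Br)=[CH2:6]`

The ring of atoms in which the bonds change has five members at the saddle point of this step: C9, N7 and O3 from one molecule, C6 and C1 from the other, in `N#C[C:9]#[N+:7][O-:3].COC(=O)[C:1](Br)=[CH2:6]>>COC(=O)[C@:1]1(Br)[C:9](C#N)=[N:7][O:3][CH2:6]1`. One partner, `N#C[C:9]#[N+:7][O-:3]`, is a nitrile oxide. In it C9 is triple-bonded to N7, N7 bears a formal positive charge, O3 bears a formal negative charge, and a cyano group stands on C9. The other partner, `[CH2:6]=[C:1](Br)C(=O)OC`, is an alkene with a methylene end, C6, and a substituted end, C1, which holds a bromine atom and a methyl ester group. The nitrile oxide brings a chain of three atoms, with C9 and O3 at its ends, and the alkene brings two atoms, so a ring closes when each end of the chain finds an alkene carbon. As drawn, C9 meets C1 and O3 meets C6. Thus C9-C1 forms and O3-C6 forms in the same step. C9-N7 drops to a double bond, and C1-C6 drops to a single bond. N7-O3 is drawn as a single bond on both sides, while the formal charges on N7 and O3 are gone. The product, `COC(=O)[C@@:1]1(Br)[CH2:6][O:3][N:7]=[C:9]1C#N`, is an isoxazoline, a ring of five atoms as drawn. C9 carries the cyano group outside the ring, and C1 keeps the bromine atom and the ester group. Joined to four different groups, C1 is a stereocentre in the product. As drawn, the bonds to the bromine atom, the cyano group and the ester group stay as they are.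

No structure was relaxed in a solvent: each number there rests on single points at the gas-phase geometries and is set against the gas phase; energies are electronic, at B3LYP-D3(BJ)/def2-SVP, the barrier counted from the complex of the two partners; 0.5 kcal/mol or less counts as about the same. For the addition of the two partners the calculation finds a barrier of 17.1 kcal/mol in the gas phase. The conductor-like model raises the barrier by 0.2 kcal/mol in acetonitrile and raises it by 0.1 kcal/mol in toluene: both count as about the same as in the gas phase. In the product O3 is bonded to the methylene carbon C6. SMD raises the barrier by 0.7 kcal/mol in acetonitrile and raises it by 0.8 kcal/mol in toluene. In the product C9 is bonded to the substituted carbon C1. Between the conductor-like model and SMD the barrier differs most for toluene: by 0.7 kcal/mol, SMD's being the higher. The charges are IAO charges. The labelled atoms are, as drawn, C9, N7 and O3 of the nitrile oxide and C1 and C6 of the alkene: at them C9-C1 and O3-C6 form, C9-N7 drops to a double bond, C1-C6 drops to a single bond, and N7-O3 is the remaining bond among them, drawn single on both sides. The labelled atoms bear 0.20 e less charge, whatever its sign, at the transition state than at the reactant end of the path. Of every 100 steps computed alike whose labelled atoms bear over 0.10 e less charge, signs aside, at the transition state, acetonitrile in the conductor-like model lowers the barrier in 31, leaves it about the same in 36 and raises it in 33: this step is one of the 36 with about the same barrier; in SMD acetonitrile raises this step's barrier.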